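Start with the bonds you have to make and break in this step, drawn here: `C/[CH:2]=[CH:8]/[CH:1]=[CH2:4].Fc1cc(F)cc([CH:3]=[O:6])c1>>C[C@H:2]1[CH:8]=[CH:1][CH2:4][C@@H:3](c2cc(F)cc(F)c2)[O:6]1`. Read the labels with me. C3 and O6 are the carbon and the oxygen of the aldehyde group, and C3 carries the difluorophenyl ring. C4 is the methylene end of the diene, and C2 is the carbon at its other end, the one that carries the methyl group. What is new? C4-C3 forms, and C2-O6 forms. What is lost? No bond disappears outright here, but C3-O6 drops to a single bond, C4-C1 drops to a single bond, and C8-C2 drops to a single bond, while C1-C8 rises to a double bond. Now count around the product, `C[C@H:2]1[CH:8]=[CH:1][CH2:4][C@@H:3](c2cc(F)cc(F)c2)[O:6]1`: O6, C2, C8, C1, C4 and C3 make a six-membered ring. As drawn, from left to right, this step is a hetero-Diels-Alder reaction of a diene with a heterodienophile.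

Where do the geometries come from? The saddle point and the minima on both sides were optimised at B3LYP-D3(BJ)/def2-SVP in the gas phase. At that saddle point the reacting atoms form a ring of six atoms, and the shape is endo. Every other level you meet in this case is a single point on those geometries. Two questions are open. How far does the barrier differ from level to level? And how far does the reaction energy differ? Unless something else is named, barriers are counted from the separated molecules and given in electronic energy, in the gas phase, at B3LYP-D3(BJ)/def2-SVP.

Take the shifts before the barriers. What happens if you keep the functional of the geometry's own level and change the basis set? In electronic energy in the gas phase, the change from B3LYP-D3(BJ)/def2-SVP to B3LYP-D3(BJ)/6-31G(d)//B3LYP-D3(BJ)/def2-SVP moves the barrier, counted from the separated molecules, by 0.4 kcal/mol: the two values count as about the same. Now keep the basis set and change the functional. In electronic energy in the gas phase, the change from B3LYP-D3(BJ)/def2-SVP to PBE0-D3(BJ)/def2-SVP//B3LYP-D3(BJ)/def2-SVP lowers the barrier, counted from the separated molecules, by 2.4 kcal/mol. Two levels remain, and each has a functional and a basis set of its own. Take M06-2X/def2-TZVP next. In electronic energy in the gas phase, the change from B3LYP-D3(BJ)/def2-SVP to M06-2X/def2-TZVP//B3LYP-D3(BJ)/def2-SVP raises the barrier, counted from the separated molecules, by 4.4 kcal/mol. And ωB97X-D/6-311+G(d,p)? In electronic energy in the gas phase, the change from B3LYP-D3(BJ)/def2-SVP to ωB97X-D/6-311+G(d,p)//B3LYP-D3(BJ)/def2-SVP raises the barrier, counted from the separated molecules, by 4.3 kcal/mol.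

What are the barriers themselves? Go through the levels in that same order, beginning with the geometry's own. The calculation gives a barrier of 16.3 kcal/mol in electronic energy above the separated molecules at B3LYP-D3(BJ)/def2-SVP in the gas phase. The next single point yields a barrier of 15.9 kcal/mol in electronic energy above the separated molecules at B3LYP-D3(BJ)/6-31G(d)//B3LYP-D3(BJ)/def2-SVP in the gas phase. Then you have a barrier of 13.9 kcal/mol in electronic energy above the separated molecules at PBE0-D3(BJ)/def2-SVP//B3LYP-D3(BJ)/def2-SVP in the gas phase. The next entry is a barrier of 20.7 kcal/mol in electronic energy above the separated molecules at M06-2X/def2-TZVP//B3LYP-D3(BJ)/def2-SVP in the gas phase. Last in the row stands a barrier of 20.6 kcal/mol in electronic energy above the separated molecules at ωB97X-D/6-311+G(d,p)//B3LYP-D3(BJ)/def2-SVP in the gas phase.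

Now the reaction energies, between the two sides of the step, in the same order of levels. Your starting value from the calculation is a -24.0 kcal/mol reaction energy in electronic energy between the separate, relaxed molecules of the two sides at B3LYP-D3(BJ)/def2-SVP in the gas phase. Next you read a -23.7 kcal/mol reaction energy in electronic energy between the separate, relaxed molecules of the two sides at B3LYP-D3(BJ)/6-31G(d)//B3LYP-D3(BJ)/def2-SVP in the gas phase. Then comes a -32.7 kcal/mol reaction energy in electronic energy between the separate, relaxed molecules of the two sides at PBE0-D3(BJ)/def2-SVP//B3LYP-D3(BJ)/def2-SVP in the gas phase. The next single point yields a -26.7 kcal/mol reaction energy in electronic energy between the separate, relaxed molecules of the two sides at M06-2X/def2-TZVP//B3LYP-D3(BJ)/def2-SVP in the gas phase. The row closes with a -26.0 kcal/mol reaction energy in electronic energy between the separate, relaxed molecules of the two sides at ωB97X-D/6-311+G(d,p)//B3LYP-D3(BJ)/def2-SVP in the gas phase.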